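I start with what is drawn. The reactant is `C/[N:3]=[C:7](\N)[C:8](C)(N)[NH:2]C`. N3 carries a methyl group and is double-bonded to C7. C7 also carries an amino group and is joined to C8. C8 holds a methyl group, an amino group and N2. N2 is a methylamino nitrogen, with one hydrogen and one methyl group.

Now the product, `C[N:3]1[C:7](N)([NH:2]C)[C:8]1(C)N`. It holds a ring of three atoms: N3, C7 and C8. N2 now sits on C7. So the methylamino group has changed carbons.

I list the bonds. C8-N2 breaks. N2-C7 forms. C8-N3 forms, and that closes the small ring. C7-N3 drops to a single bond. Two bonds form, one breaks, all in the same step.

Which atoms take part at the saddle point? N2, C7, N3 and C8. There the reacting atoms form a ring of four atoms.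

I need energies now, and a convention to read them by. Here it is: barriers are counted from the minimum at the reactant end of the path; unless something else is named they are given in electronic energy, in the gas phase, at B3LYP-D3(BJ)/def2-SVP. The saddle point and the minima on both sides were optimised at this level. Every other level is a single point on those geometries.

How high is the barrier at the geometry's own level? The calculation finds a barrier in electronic energy above the minimum at the reactant end of the path at B3LYP-D3(BJ)/def2-SVP in the gas phase that comes to 61.4 kcal/mol. And where does the product end lie? The path ends with a 26.0 kcal/mol reaction energy in electronic energy between the minima at the two ends of the path at B3LYP-D3(BJ)/def2-SVP in the gas phase.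

Next question. What does a change of level do to these two numbers? I take the levels one by one, beginning with the neighbour in name.

For the climb I get a barrier in electronic energy above the minimum at the reactant end of the path at B3LYP/def2-SVP//B3LYP-D3(BJ)/def2-SVP in the gas phase that comes to 61.4 kcal/mol. As for the shift, set against B3LYP-D3(BJ)/def2-SVP, B3LYP/def2-SVP//B3LYP-D3(BJ)/def2-SVP moves the barrier, counted from the minimum at the reactant end of the path, by 0.0 kcal/mol, which counts as about the same, both in electronic energy in the gas phase. Between the two ends I note a 25.4 kcal/mol reaction energy in electronic energy between the minima at the two ends of the path at B3LYP/def2-SVP//B3LYP-D3(BJ)/def2-SVP in the gas phase.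

Now the remaining level. What does it make of the same saddle point? The single points yield a barrier in electronic energy above the minimum at the reactant end of the path at ωB97M-V/def2-TZVP//B3LYP-D3(BJ)/def2-SVP in the gas phase that comes to 63.3 kcal/mol. For the two ends they yield a 25.4 kcal/mol reaction energy in electronic energy between the minima at the two ends of the path at ωB97M-V/def2-TZVP//B3LYP-D3(BJ)/def2-SVP in the gas phase. I close with the shift: set against B3LYP-D3(BJ)/def2-SVP, ωB97M-V/def2-TZVP//B3LYP-D3(BJ)/def2-SVP raises the barrier, counted from the minimum at the reactant end of the path, by 1.9 kcal/mol, both in electronic energy in the gas phase.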